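Start with the groups at the reacting atoms, straight from the drawing: `CC(=O)[N-:9][N+:7](C)=[CH2:1].C[Se][CH:2]=[CH2:4]>>C[Se][C@H:2]1[CH2:1][N:7](C)[N:9](C(C)=O)[CH2:4]1`. The step drawn here, read from left to right, is a 1,3-dipolar cycloaddition of an azomethine imine to an alkene. Notes to self on the dipole: C1 is a methylene end, joined by a double bond to N7, and N7 carries a methyl group and the formal positive charge. N7 is bonded to N9, which carries an acetyl group and the formal negative charge. On the alkene, C2 has the methylseleno group and one hydrogen, and C4 is a methylene end. The pairing is C1 with C2 and N9 with C4: C1-C2 forms and N9-C4 forms. C1-N7 drops to a single bond, and C2-C4 drops to a single bond. New in the product is a five-membered ring free of formal charges, with N7 and N9 adjacent in it. C2 now bears the methylseleno group and is a drawn stereocentre, N7 bears its methyl group and N9 its acetyl group. The transition state has the exo shape, with methylseleno as the reference group. Gas phase, electronic energies, barriers from the separated molecules; the geometries come from B3LYP-D3(BJ)/def2-SVP. -9.6 kcal/mol: by so much this step's barrier moves from B3LYP/def2-SVP, 17.8 kcal/mol, to B3LYP-D3(BJ)/def2-SVP, 8.2 kcal/mol. The class's own record, 97 steps computed alike: a median move of -9.5 kcal/mol, eight of ten from -10.3 kcal/mol to -8.2 kcal/mol: this step lies inside that span. The barrier at B3LYP-D3(BJ)/def2-SVP of a next step computed alike is estimated by its barrier at B3LYP/def2-SVP with the class's median added, give or take 1.3 kcal/mol: it held in eight of ten or more of these steps. This step's own two misses: 9.6 kcal/mol with nothing added, 0.1 kcal/mol with the median added (8.3 kcal/mol against 8.2 kcal/mol); the second is within the allowance. This step is one of the 97 steps counted.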